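Note to self, groups first. The step as drawn: `COC(=O)c1ccc([C@H:7]2[CH2:1][C:4](OC)=[N:2]2)cc1>>COC(=O)c1ccc(/[CH:7]=[N:2]\[C:4](OC)=[CH2:1])cc1`.

In the reactant, C7 carries one hydrogen and an aryl ring, and that aryl ring has the ester group para to C7. C1 is a plain methylene with two hydrogens. C4 carries the methoxy group. N2 carries no group at all, just its two ring neighbours, C4 and C7. The reactant holds a four-membered ring of C7, C1, C4 and N2, and C4-N2 is the one double bond in that ring as drawn. C7 is drawn as a stereocentre.

Now the right-hand side. The ring is gone, and the same four atoms form an open chain running C1, C4, N2, C7. C1 is now a methylene end, double-bonded to C4. C4 still has its methoxy group and is singly bonded to N2. N2 is double-bonded to C7, and C7 keeps its hydrogen and its aryl ring, so the stereocentre is gone too.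

Bookkeeping along those four atoms: the ring has one double bond and three single bonds, and the chain has two double bonds and one single bond. One bond disappears outright, the one joining C1 to C7, and no bond forms between atoms that were apart. The other three bonds stay and change order. No hydrogen changes its atom, and the methoxy group and the ester group keep their bonds as they are. Reactant and product are isomers. What's left to ask is how high the saddle point between ring and chain stands.

No structure was relaxed in a solvent: each number there rests on single points at the gas-phase geometries and is set against the gas phase; energies are electronic, at B3LYP-D3(BJ)/def2-SVP, the barrier counted from the minimum at the reactant end of the path; 0.5 kcal/mol or less counts as about the same. The calculation finds a barrier of 36.2 kcal/mol in the gas phase for this ring opening. For acetonitrile, the conductor-like model raises the barrier by 0.2 kcal/mol; SMD raises it by 1.2 kcal/mol: the first counts as about the same as in the gas phase. For toluene, the conductor-like model raises the barrier by 0.1 kcal/mol; SMD raises it by 1.2 kcal/mol: the first counts as about the same as in the gas phase. Acetonitrile and toluene leave the barrier about where the other does, 0.1 kcal/mol apart, both in the conductor-like model. The charges are IAO charges. The labelled atoms are C1, the methylene carbon, C4, the carbon with the methoxy group, N2, the ring nitrogen, and C7, the carbon with the aryl ring; at them C1-C7 breaks, C1-C4 rises to a double bond, N2-C7 rises to a double bond and C4-N2 drops to a single bond. At the transition state the labelled atoms bear about as much charge, signs aside, as at the reactant end of the path. Of every 100 steps computed alike whose labelled atoms bear about as much charge, signs aside, at the transition state, acetonitrile in the conductor-like model lowers the barrier in 46, leaves it about the same in 36 and raises it in 18: this step is one of the 36 with about the same barrier; in SMD acetonitrile raises this step's barrier.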